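Can you take me through this step atom by atom, starting from what is attached where?

Gladly. Start from what the drawing puts at the reacting atoms: `CC(C)C[C@@H]1C[C@H:6]2[N:4]=[N:9][C@@H:8]1[CH:2]=[N:7]2>>CC(C)C[C@@H]1C[CH:6]=[N:7][CH:2]=[CH:8]1.[N:9]#[N:4]`. As drawn, from left to right, this step is a retro-Diels-Alder loss of dinitrogen from the bicyclic adduct of an azine and an alkene.

C6 and C8 are the bridgeheads of the reactant, and each carries one hydrogen. Next to C8 stands the ring carbon that bears the isobutyl group, while the neighbouring carbon on C6 is a ring methylene; these two carbons are bonded to each other and form one bridge. A second bridge is the pair N4 and N9, doubly bonded to each other, with N4 on C6 and N9 on C8. The third is the pair C2 and N7, also doubly bonded, with C2 on C8 and N7 on C6. C2 carries one hydrogen and N7 carries none. Each ring of the bicycle has six atoms.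

The product side holds two molecules: dinitrogen, with N4 and N9 triply bonded, and a single six-membered ring of five carbons and one nitrogen, carrying the isobutyl group. C8-N9 and N4-C6 break. No bond is new between atoms that were apart. In the ring, C6-N7 rises to a double bond, C8-C2 rises to a double bond, and C2-N7 drops to a single bond.

The energies are electronic, in the gas phase; only the level of the energy changes: the geometries are those of B3LYP-D3(BJ)/def2-SVP; each reaction energy is taken between the separate, relaxed molecules of the two sides. The reaction energy of this step is -30.0 kcal/mol at B3LYP-D3(BJ)/def2-SVP, -33.0 kcal/mol at ωB97M-V/def2-TZVP: a shift of -3.0 kcal/mol. Among the 538 steps counted for this class, shifts run from -3.6 kcal/mol to -2.4 kcal/mol in eight cases of ten, with a median of -3.1 kcal/mol; among those counted, this step lies inside that span. For a further step of this class, the reaction energy at ωB97M-V/def2-TZVP is estimated as the one at B3LYP-D3(BJ)/def2-SVP less 3.1 kcal/mol, give or take 0.7 kcal/mol, that span's farthest reach from its median; the margin tells how well the one level can stand in for the other in this class, not how accurate either is. Applied to this step, the rule turns -30.0 kcal/mol into -33.1 kcal/mol (less 3.1 kcal/mol); the value computed at ωB97M-V/def2-TZVP is -33.0 kcal/mol, 0.1 kcal/mol away, inside the margin.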